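In `CC(C)C[N+:7]([BH3-:6])=[CH2:9]>>CC(C)C[N:7]([BH2:6])[CH3:9]`, H6-C9 has to be made and B6-H6 has to be broken. As drawn, from left to right, this step is a hydride shift from boron to carbon in the Lewis adduct of a borane and an imine. The step starts from the Lewis adduct of the borane and the imine, and the B-N bond stays; the saddle point and the path are computed here for that adduct alone, in the gas phase. The reactant is one molecule in which N7 bears the formal positive charge and B6 the formal negative charge. Beside B6, N7 carries an isobutyl group and C9, a methylene end held to N7 by a double bond. B6 bears three hydrogens, H6 among them. H6 passes from B6 to C9, and C9-N7 drops to a single bond. The product carries no formal charge. In it, C9 is a methyl carbon with three hydrogens, B6 bears two hydrogens, and N7 has three single bonds, to B6, to C9 and to the isobutyl group. All barriers rest on electronic energies from B3LYP-D3(BJ)/def2-SVP; each barrier stands above the reactant at its lowest located minimum; a solvent model enters by single points alone, on the geometries optimised in the gas phase. The barrier of this step is 30.2 kcal/mol in the gas phase, 31.8 kcal/mol in a conductor-like polarizable continuum model of toluene: a change of +1.6 kcal/mol. Among the steps counted for the class, 108 in all, eight of ten shifts lie from +1.0 kcal/mol to +1.8 kcal/mol, around a median of +1.4 kcal/mol; this step, itself counted, lies within that span. When a further step of the class is taken up, its barrier in the gas phase plus 1.4 kcal/mol stands for the one in the conductor-like model of toluene, the margin being 0.4 kcal/mol, the farthest that the span runs from its median; what the margin covers is the shift's spread among the counted steps, not a model's error. Taking this step as the case, 30.2 kcal/mol plus 1.4 kcal/mol is 31.6 kcal/mol, while the conductor-like model of toluene gives 31.8 kcal/mol; the gap, 0.2 kcal/mol, lies inside the margin; the barrier in the gas phase, left as it is, lies 1.6 kcal/mol from the value computed in the conductor-like model of toluene.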